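`c1ccccc1-n1c(c(C)[c:7]([O-:4])c2c1nccc2)=O.[CH2:8](C=C)[Br:3]`

The bonds to be made and broken are O4-C8 and C8-Br3: `c1ccccc1-n1c(c(C)[c:7]([O-:4])c2c1nccc2)=O.[CH2:8](C=C)[Br:3]>>c1cc(ccc1)-n1c(c([c:7]([O:4][CH2:8]C=C)c2cccnc12)C)=O.[Br-:3]`. In the substrate, O4 carries the formal negative charge and sits on the ring carbon C7. In the allyl bromide, C8 is the methylene carbon that holds Br3, and it stands next to the carbon-carbon double bond. O4-C8 is the new bond, and C8-Br3 breaks. In the product, the allyl group sits on O4, and Br3 has left as bromide.

What happens here is a substitution of halide by an aryloxide.

Two things are open. How high does the saddle point stand between these two sides? And how does that figure change with the kind of energy quoted and with the place where the count begins?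

For the figures below, the zero is the isolated molecules, with gas-phase electronic energy, where nothing else is named. Behind geometries and energies stands a neural network potential named OrbMol v2. The first figure for this step is a barrier of 4.3 kcal/mol in electronic energy above the separated molecules. The path started from a single initial conformer.

The next kind of energy to place is free energy. Its low modes are handled after Grimme: each vibration's entropy lies between that of a harmonic oscillator and that of a free rotor, and the softer the vibration, the closer it comes to the rotor, while zero-point energy and enthalpy stay harmonic. Free energy (low modes after Grimme, 1 atm and 298 K) in place of electronic energy raises the barrier counted from the separate molecules by 13.6 kcal/mol. That places the saddle point at a barrier of 17.9 kcal/mol in free energy above the isolated molecules.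

Now the count itself. The substrate and the allyl bromide can also be taken as one unit, sitting together at a minimum of their own on the reactant side. From the two partners' complex the electronic barrier is 12.1 kcal/mol higher than from the separate molecules. The saddle point then comes out at a barrier of 16.4 kcal/mol in electronic energy above the complex of the two partners. Beside it stands a barrier of 16.7 kcal/mol in free energy above the complex of both partners. The potential imitates ωB97M-V/def2-TZVPD.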